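Start with the drawing and trust nothing else yet: `CCC[c:2]1[cH:8][cH:10][c:12]([O:5][CH2:1][CH:6]=[CH2:11])[cH:4][cH:9]1>>CCC[C:2]1=[CH:8][C@@H:10]([CH2:11][CH:6]=[CH2:1])[C:12](=[O:5])[CH:4]=[CH:9]1`. On the left-hand side, the oxygen O5 links the ring carbon C12 to the methylene carbon C1. C1 is bonded to C6, and C6 carries a double bond to the terminal methylene carbon C11, so the side chain on oxygen is an allyl group. The ring carbon C10 sits next to C12 and bears one hydrogen. A propyl group stands on C2, across the ring from C12. On the right-hand side, C10 bears a hydrogen and a three-carbon chain joined through C11, C12 is a carbonyl carbon, and C1 is the terminal methylene carbon of that chain.

As drawn, from left to right, this step is a Claisen-type [3,3]-sigmatropic rearrangement of an allyl vinyl or allyl aryl ether, sulfide or amine.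

The drawing demands two changes at the reacting ends: C10-C11 forms and O5-C1 breaks. Around them, C12-O5 rises to a double bond, C1-C6 rises to a double bond and C6-C11 drops to a single bond. In the ring, C10-C12 and C10-C8 drop to single bonds, C8-C2 and C9-C4 rise to double bonds, and C2-C9 and C4-C12 drop to single bonds. Those are the drawn facts; the path itself is still to be tested.

Two conventions come with the figures. The setting, unless another is named: electronic energy, B3LYP-D3(BJ)/def2-SVP, the gas phase, with a barrier measured from the minimum at the reactant end of the path. By bond order is meant the Wiberg bond order in the IAO basis, by charge the IAO charge.

How far apart are C10 and C11 near the start of the stretch, and how much bond order does O5-C1 hold there? At 3% of the stretch of the path in which the bonds change, the electronic energy at B3LYP-D3(BJ)/def2-SVP in the gas phase is 12.2 kcal/mol above the minimum at the reactant end of the path, with C10-C11 at 2.62 Å (bond order 0.04), O5-C1 at 1.49 Å (0.88).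

A sceptic moves on with the same two bonds in view, C10-C11 and O5-C1. Where does the transition state lie? The transition state comes at 53% of the stretch of the path in which the bonds change. And what are the lengths and bond orders of those two bonds there? At 53% of the stretch of the path in which the bonds change, the electronic energy at B3LYP-D3(BJ)/def2-SVP in the gas phase is 33.3 kcal/mol above the minimum at the reactant end of the path, with C10-C11 at 2.21 Å (bond order 0.37), O5-C1 at 2.13 Å (0.29). How far have their bond orders gone by then? The two forming and breaking bonds have made 54% of their change in bond order at the transition state, on average: by that measure (under 40% early, over 60% late) it is central; where it lies on the way, in per cent of the stretch, is another measure.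

How high is that saddle point, then? The calculation gives a 33.3 kcal/mol barrier in electronic energy above the minimum at the reactant end of the path at B3LYP-D3(BJ)/def2-SVP in the gas phase, set beside a 39.2 kcal/mol barrier in electronic energy above the minimum at the reactant end of the path at ωB97M-V/def2-TZVP//B3LYP-D3(BJ)/def2-SVP in the gas phase.

Do C10-C11 and O5-C1 change together, or one after the other? Along the path C10-C11 lags behind O5-C1. Can that claim be pinned to places on the stretch? O5-C1 is half changed at 39% of the stretch of the path in which the bonds change, while C10-C11 is half changed at 62% of that stretch. The path runs in one stage.

The path goes on beyond the point at 53% of the stretch of the path in which the bonds change: the energy there is still 22.1 kcal/mol above the minimum at the product end of the path. The step carries a reaction energy of 11.2 kcal/mol in electronic energy between the minima at the two ends of the path at B3LYP-D3(BJ)/def2-SVP in the gas phase.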